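Look at what sits on the reacting atoms in the step as drawn: `COC(=O)[C:4]([C:7](C(OC)OC)=[CH2:6])=[N+:8]=[N-:9]>>COC(=O)[C:4]1=[C:7](C(OC)OC)[CH2:6][N:9]=[N:8]1`. As drawn, from left to right, this step is a 1,5-electrocyclisation of a vinyldiazo compound to a 3H-pyrazole.

The starting material is `[CH2:6]=[C:7]([C:4](=[N+:8]=[N-:9])C(=O)OC)C(OC)OC`, and C4 is its diazo carbon. C4 has three neighbours: the carbonyl carbon of a methyl ester group, the nitrogen N8, and the alkene carbon C7. N8 carries a formal plus charge, and the terminal nitrogen N9 carries a formal minus charge. Neither nitrogen bears a substituent. C7 also has three neighbours: C4, C6, and a carbon that holds two methoxy groups and one hydrogen. C6 is the methylene end of the alkene, with two hydrogens and one carbon neighbour, C7. Reading along the chain gives N9, N8, C4, C7, C6, with a nitrogen at one end and a bare methylene carbon at the other. The ester group therefore stands on the central atom of that chain, and the carbon with the two methoxy groups stands on the next atom along.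

The product is `COC(=O)C1=C(C(OC)OC)CN=N1`, a five-membered ring with two nitrogens side by side. It has the same atoms as the starting material, as nothing is lost and nothing is added. The formal charges are gone from the drawing.

Now the bonds, one at a time. C6-N9 forms, and this new bond joins the two ends of the chain and closes the ring. C6-C7 is a double bond in the starting material and drops to a single bond. C7-C4 is a single bond in the starting material and rises to a double bond. C4-N8 is a double bond in the starting material and drops to a single bond. N8-N9 is drawn as a double bond on both sides of the arrow. No bond is drawn as breaking outright.

In the product, C6 is a ring methylene carbon between C7 and N9, and it keeps its two hydrogens. The ester group is still on C4, and the carbon with the two methoxy groups is still on C7, so these two groups now sit on the two ends of the ring's carbon-carbon double bond. Both groups come through the step unchanged as drawn.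

How far a bond has come means the share that it has made of its change in Wiberg bond order between the path's two ends; energies are electronic, at B3LYP-D3(BJ)/def2-SVP, in the gas phase, counted from the minimum at the reactant end of the path. The barrier comes to 28.5 kcal/mol, the reaction energy to -2.0 kcal/mol. At the saddle point C6-N9 measures 2.13 Å (bond order 0.46). At the saddle point the forming bond has come 43% of its way; its class, 58 steps computed alike, has a median of 41%, with eight of ten from 38% to 43%: this step lies at the upper edge of that span. These steps split at their median reaction energy, -2.4 kcal/mol: the half with the lower reaction energies has its saddle points at a median of 40%, the other half at 42%: in this class the bonds have come less far at the saddle points of the steps with the lower reaction energies; this step is of the half with the higher reaction energies. The 87 classes computed alike, cut in three by their median reaction energies: in the most downhill third (-107.9 kcal/mol to -31.5 kcal/mol) the classes' saddle points lie at a median of 27%, in the middle third at 39%, in the third at the uphill end (-9.5 kcal/mol to +39.7 kcal/mol) at 51%; this step's class, at -2.4 kcal/mol, is of the last third; for related steps textbooks know this direction, the more downhill the earlier the saddle point, as the Hammond postulate. At the more reliable ωB97M-V/def2-TZVP the median reaction energy for this step's class would be about -9 kcal/mol in place of -2.4 kcal/mol.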